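The forecaster could see the two drawn structures, the list of bonds that change, and the level and medium of the calculation. It could see no energy, no length and no geometry of the saddle point.

The drawings themselves are quickly read. The reactant is `C/[CH:4]=[C:2](\O)[CH:5](O)[C:6](=O)O`. Its carboxyl carbon C6 sits on C5, a carbon that also bears a hydroxyl group, and C5 is joined to C2, which has a hydroxyl group of its own and a double bond to C4. The product is `C[CH:4]([C:6](=O)O)/[C:2](O)=[CH:5]\O`. There the carboxyl group stands on C4, next to the methyl group. Between the two drawings C5-C6 breaks and C6-C4 forms. C2-C4 drops to a single bond, and C5-C2 rises to a double bond. The four reacting atoms make a ring of four at the transition state.

The forecaster reasoned that the carboxyl carbon would have to bridge both ends of the three-carbon unit at once. It expected this to be costly, because the migrating carbon would hold two partial bonds in a poor arrangement. The forecaster judged the carboxyl group a poor migrating group, and it thought the carbonyl could take up only some electron density from the three-carbon unit. It reasoned that the hydroxyl groups should ease the cost somewhat. The forecaster thought reactant and product alike enough that the step should come out close to thermoneutral. From this the forecaster concluded that the transition state would be central, with the forming and the breaking bond equally stretched. The barrier, it expected, would be that of a shift of this kind without strong help.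

Now the saddle point of the calculation. It shows lengths of 1.93 Å for C6-C4 and 1.93 Å for C5-C6 at the transition state. A word on terms: by bond order is meant the Wiberg bond order in the IAO basis, by charge the IAO charge, at B3LYP-D3(BJ)/def2-SVP on the data set's geometries. On how far each bond has changed: C6-C4 stands at 49% of its change in bond order at the transition state, and C5-C6 stands at 49% of its change in bond order. The carbon frame below the carboxyl group has a C5-C2 bond order of 1.13 and a C2-C4 bond order of 1.19. The calculation also gives C6 with a charge of 0.49 e, beside C5 with a charge of -0.05 e and C4 with a charge of -0.23 e.

The energies need a convention: unless something else is named, an energy here is an electronic energy at B3LYP-D3/TZVP in the gas phase, and a barrier is counted from the reactant as the data set optimised it on its own. Bond orders and charges are ours, at B3LYP-D3(BJ)/def2-SVP on the geometries of the RGD1 data set; the energies are that set's own, at B3LYP-D3/TZVP; the set assigned the saddle point to this reaction with a trained classifier, and it reports no path followed from it at a DFT level. For the forward climb the calculation gives a 66.7 kcal/mol barrier in electronic energy at B3LYP-D3/TZVP in the gas phase (above the reactant as the data set optimised it on its own). Between the two sides it gives a -5.4 kcal/mol reaction energy in electronic energy at B3LYP-D3/TZVP in the gas phase (between the molecules of the two sides, each as the data set optimised it on its own). For the way back it gives a 72.1 kcal/mol reverse barrier in electronic energy at B3LYP-D3/TZVP in the gas phase (above the product as the data set optimised it on its own).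

The verdicts come item by item. On the position of the saddle point: the blind forecast that the transition state would be central holds: the transition state is central. On the forming bond: the blind forecast of 2.10 Å for C6-C4 at the transition state is 0.17 Å longer than the calculated value. On the breaking bond: the forecast of 2.10 Å for C5-C6 is 0.17 Å longer than the calculated value. On the barrier: the blind forecast of 48.0 kcal/mol for the barrier in electronic energy at B3LYP-D3/TZVP in the gas phase (above the reactant as the data set optimised it on its own) lies 18.7 kcal/mol under the calculated value.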